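`CO/[CH:7]=[CH:9]/COC/[CH:1]=[CH:2]/[C:6](F)=[CH2:3]`

A methoxy group sits on C7, and C7 is double-bonded to C9. From C9 a tether of methylene, ether oxygen and methylene runs to C1, which is double-bonded to C2. C2 is joined to C6, which carries a fluorine and is double-bonded to the terminal methylene carbon C3.

As drawn, the step runs `CO/[CH:7]=[CH:9]/COC/[CH:1]=[CH:2]/[C:6](F)=[CH2:3]>>CO[C@H:7]1[CH2:3][C:6](F)=[CH:2][C@H:1]2COC[C@@H:9]21`.

As drawn, from left to right, this step is an intramolecular Diels-Alder reaction.

Which bonds change? Two bonds form, C3-C7 and C1-C9. C6-C2 rises to a double bond, while C3-C6, C2-C1 and C7-C9 each drop to a single bond. The product is a six-membered carbon ring fused to a five-membered ring that holds the ether oxygen.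

How high should the climb be? The forecaster judged the electronic match weak. It reasoned that a lone fluorine on C6 would be close to neutral in its effect on the diene, and that the enol ether would react sluggishly with so ordinary a partner. The forecaster expected the short tether to ease the climb through an entropic advantage, and it thought the same tether would add a little by distorting the diene.

How much energy should the step release? The forecaster reasoned that trading two pi bonds for two sigma bonds should be strongly downhill. It expected the new five-membered ring and its fusion to the six-membered ring to take several units of that back.

Now the energies. Unless something else is named, an energy here is an electronic energy at ωB97M-V/def2-TZVP on geometries from B3LYP-D3(BJ)/def2-SVP in the gas phase and a barrier is counted from the reactant at its lowest located minimum. The calculation finds a 35.5 kcal/mol barrier in electronic energy above the reactant at its lowest located minimum at ωB97M-V/def2-TZVP//B3LYP-D3(BJ)/def2-SVP in the gas phase. The blind forecast of 27.0 kcal/mol for the barrier in electronic energy above the reactant at its lowest located minimum at ωB97M-V/def2-TZVP//B3LYP-D3(BJ)/def2-SVP in the gas phase was 8.5 kcal/mol too low.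

What happens when the bare electronic energy gives way to other kinds? Zero-point energy brings a 35.4 kcal/mol barrier in electronic energy with zero-point energy above the reactant at its lowest located minimum at ωB97M-V/def2-TZVP//B3LYP-D3(BJ)/def2-SVP in the gas phase. Enthalpy brings a 34.3 kcal/mol barrier in enthalpy above the reactant at its lowest located minimum at ωB97M-V/def2-TZVP//B3LYP-D3(BJ)/def2-SVP in the gas phase. Harmonic free energy brings a 38.4 kcal/mol barrier in free energy (harmonic, 1 atm) above the reactant at its lowest located minimum at ωB97M-V/def2-TZVP//B3LYP-D3(BJ)/def2-SVP in the gas phase.

The treatment of low modes after Grimme gives each vibration an entropy between that of a harmonic oscillator and that of a free rotor, closer to the rotor the softer the vibration, while zero-point energy and enthalpy stay harmonic. That treatment yields a 37.1 kcal/mol barrier in free energy (low modes after Grimme, 1 atm) above the reactant at its lowest located minimum at ωB97M-V/def2-TZVP//B3LYP-D3(BJ)/def2-SVP in the gas phase.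

The standard state comes next. For the harmonic treatment the other standard state has a 38.4 kcal/mol barrier in free energy (harmonic, 1 M) above the reactant at its lowest located minimum at ωB97M-V/def2-TZVP//B3LYP-D3(BJ)/def2-SVP in the gas phase. With low modes after Grimme it has a 37.1 kcal/mol barrier in free energy (low modes after Grimme, 1 M) above the reactant at its lowest located minimum at ωB97M-V/def2-TZVP//B3LYP-D3(BJ)/def2-SVP in the gas phase.

From where is the climb counted? So far each climb has started from the reactant at its lowest located minimum. The minimum at the reactant end of the path is a starting point of its own, and from it the calculation has a 30.8 kcal/mol barrier in electronic energy above the minimum at the reactant end of the path at ωB97M-V/def2-TZVP//B3LYP-D3(BJ)/def2-SVP in the gas phase.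

Where does the step lead?

The step has a reaction energy of -32.6 kcal/mol in electronic energy between the reactant and the product, each at its lowest located minimum at ωB97M-V/def2-TZVP//B3LYP-D3(BJ)/def2-SVP in the gas phase. The blind forecast of -33.0 kcal/mol for the reaction energy in electronic energy between the reactant and the product, each at its lowest located minimum at ωB97M-V/def2-TZVP//B3LYP-D3(BJ)/def2-SVP in the gas phase was 0.4 kcal/mol too low, which counts as a hit.

The path has a reaction energy of -35.3 kcal/mol in electronic energy between the minima at the two ends of the path at ωB97M-V/def2-TZVP//B3LYP-D3(BJ)/def2-SVP in the gas phase.

The calculation reports a reaction energy of -30.5 kcal/mol in electronic energy between the minima at the two ends of the path at B3LYP-D3(BJ)/def2-SVP in the gas phase.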